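`C[C@:8]12[C@@H](Oc3ccccc3)C[C@H:9]([CH:2]=[N:3]1)[N:1]=[N:6]2`

The two bonds that have to break are C8-N6 and N1-C9, in the step we write as `C[C@:8]12[C@@H](Oc3ccccc3)C[C@H:9]([CH:2]=[N:3]1)[N:1]=[N:6]2>>C[C:8]1=[N:3][CH:2]=[CH:9]C[C@@H]1Oc1ccccc1.[N:1]#[N:6]`. The step drawn here, read from left to right, is a retro-Diels-Alder loss of dinitrogen from the bridged adduct of an azine and an alkene or allene.

Let us read the left side on the board. C8 and C9 are the bridgeheads, and C8 carries a methyl group. Three bridges join them: N6 and N1; N3 and C2; and two carbons, one of which bears the phenoxy group. With C8-N6 and N1-C9 broken, N1 and N6 depart as `N#N`. In the ring that stays behind, C8-N3 rises to a double bond, C9-C2 rises to a double bond, and C2-N3 drops to a single bond. What remains, `CC1=NC=CC[C@@H]1Oc1ccccc1`, is a six-membered ring.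

So we have our questions. How high is the saddle point between these two ends? What happens to that height as we change the kind of energy? And from where do we start counting?

We need a convention for our energies: what follows is electronic energy at ωB97M-V/def2-TZVP on geometries from B3LYP-D3(BJ)/def2-SVP in the gas phase, with each barrier counted from the reactant at its lowest located minimum, wherever nothing else is named. On that footing the step has a 10.0 kcal/mol barrier above the reactant at its lowest located minimum, in electronic energy at ωB97M-V/def2-TZVP//B3LYP-D3(BJ)/def2-SVP in the gas phase.

Now we walk through the kinds of energy, one at a time. Zero-point energy enters with an 8.2 kcal/mol barrier above the reactant at its lowest located minimum, in electronic energy with zero-point energy at ωB97M-V/def2-TZVP//B3LYP-D3(BJ)/def2-SVP in the gas phase. Enthalpy is our next stop, and there we write an 8.5 kcal/mol barrier above the reactant at its lowest located minimum, in enthalpy at ωB97M-V/def2-TZVP//B3LYP-D3(BJ)/def2-SVP in the gas phase. For free energy the calculation has a 7.8 kcal/mol barrier above the reactant at its lowest located minimum, in free energy (harmonic, 1 atm) at ωB97M-V/def2-TZVP//B3LYP-D3(BJ)/def2-SVP in the gas phase. Treating the low modes differently, we come to a 7.9 kcal/mol barrier above the reactant at its lowest located minimum, in free energy (low modes after Grimme, 1 atm) at ωB97M-V/def2-TZVP//B3LYP-D3(BJ)/def2-SVP in the gas phase.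

One more choice remains. A standard state is the reference at which every species is taken to stand when a free energy is quoted, and for dissolved species that reference is a fixed molar concentration. On that reference we have a 7.8 kcal/mol barrier above the reactant at its lowest located minimum, in free energy (harmonic, 1 M) at ωB97M-V/def2-TZVP//B3LYP-D3(BJ)/def2-SVP in the gas phase. The low-mode treatment brings us to a 7.9 kcal/mol barrier above the reactant at its lowest located minimum, in free energy (low modes after Grimme, 1 M) at ωB97M-V/def2-TZVP//B3LYP-D3(BJ)/def2-SVP in the gas phase.

Where does the count begin? The left side of the arrow holds one molecule, `C[C@@]12N=C[C@@H](C[C@@H]1Oc1ccccc1)N=N2`. The path has a minimum at its reactant end, and that minimum is a starting point of its own. Counted from there, the step has a 10.0 kcal/mol barrier above the minimum at the reactant end of the path, in electronic energy at ωB97M-V/def2-TZVP//B3LYP-D3(BJ)/def2-SVP in the gas phase.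

Where does the step lead? The path closes with a reaction energy of -36.3 kcal/mol between the minima at the two ends of the path, in electronic energy at ωB97M-V/def2-TZVP//B3LYP-D3(BJ)/def2-SVP in the gas phase. We also write a reaction energy of -35.1 kcal/mol between the minima at the two ends of the path, in electronic energy at B3LYP-D3(BJ)/def2-SVP in the gas phase.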